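`C/[N+:1]([O-:3])=[CH:6]/C#N.C[C:7](C)=[S:5]`

Bonds to make, bonds to break, C6-S5, O3-C7, C6-N1 and S5-C7: which is which in this step, `C/[N+:1]([O-:3])=[CH:6]/C#N.C[C:7](C)=[S:5]>>C[N:1]1[O:3][C:7](C)(C)[S:5][C@H:6]1C#N`? The step drawn here, read from left to right, is a 1,3-dipolar cycloaddition of a nitrone to a thiocarbonyl group.

Take the left side and look at what you have. One molecule is the nitrone: N1 bears a methyl group and a formal positive charge, O3 is singly bonded to N1 and bears a formal negative charge, and C6 is double-bonded to N1 and bears one hydrogen and a cyano group. The other molecule is thioacetone, where C7 bears two methyl groups and is double-bonded to S5. And the right side? You find one neutral molecule, a five-membered ring of N1, O3, C7, S5 and C6.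

Which bonds are new? C6-S5 forms, and O3-C7 forms. What is lost? C6-N1 drops to a single bond, and S5-C7 drops to a single bond. No pair of atoms comes apart entirely. What do the reacting carbons carry now? C7 bears both O3 and S5 beside its methyl groups, while C6 bears S5 and N1 beside its hydrogen and cyano group, and C6 is drawn as a stereocentre with a defined configuration.

The two levels differ in how the energy is computed, not in the structures: the geometries are those of B3LYP-D3(BJ)/def2-SVP; electronic energies in the gas phase are used throughout; by reaction energy is meant the difference between the separate, relaxed molecules of the two sides. From B3LYP-D3(BJ)/def2-SVP to ωB97M-V/def2-TZVP this step's reaction energy goes from -24.1 kcal/mol to -30.6 kcal/mol, a shift of -6.5 kcal/mol. In this class, with 48 steps counted, the shift has a median of -4.7 kcal/mol, eight of ten from -6.5 kcal/mol to -3.1 kcal/mol; among those counted, this step lies at the lower end of that span. As to a further step of the class, its reaction energy at B3LYP-D3(BJ)/def2-SVP less 4.7 kcal/mol stands for the one at ωB97M-V/def2-TZVP, allowing 1.8 kcal/mol, that span's farthest reach from its median; what the margin covers is the shift's spread among the counted steps, not the error of either level. Worked on this step, -24.1 kcal/mol less 4.7 kcal/mol makes -28.8 kcal/mol; the value computed at ωB97M-V/def2-TZVP is -30.6 kcal/mol; the two values lie 1.8 kcal/mol apart, inside the margin; without the median shift the two values lie 6.5 kcal/mol apart.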